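`C[C:5]1(C)[CH:1]=[C:4](C(F)F)[CH:6]=[CH:9][S:7]1`

A: Two methyl groups sit on C5, the saturated ring carbon bonded to S7. A difluoromethyl group sits on C4, and C1 between them carries one hydrogen. The ring of the reactant has six atoms, sulfur among them. The step as drawn is `C[C:5]1(C)[CH:1]=[C:4](C(F)F)[CH:6]=[CH:9][S:7]1>>C[C:5](C)=[CH:1]/[C:4](C(F)F)=[CH:6]\[CH:9]=[S:7]`.

B: Which bonds change?

A: S7-C5 breaks. On the drawing, S7-C9, C5-C1 and C4-C6 each rise to a double bond, while C1-C4 and C6-C9 each drop to a single bond. The step drawn here, read from left to right, is a six-electron ring opening of a 2H-thiopyran, in which the bond from sulfur to the saturated ring carbon breaks, to an open-chain thiocarbonyl compound with a cis middle double bond.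

B: What would one expect from those structures alone?

A: The forecaster expected one reorganisation of six electrons over the six ring atoms. It reasoned that the path should pass through a single transition state and no intermediate.

B: And the height of the barrier?

A: The forecaster argued that a cyclic shift of six electrons should be accessible in itself. The forecaster thought the bond from sulfur to this tertiary carbon should be weak. It reasoned that the two methyl groups should lower the cost of stretching that bond. The forecaster expected the carbon-sulfur double bond to be a poor replacement for the ring single bond. It reasoned that forming the thioaldehyde would push the barrier upward.

B: Where on the path would the transition state sit?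

A: The forecaster expected the opening to be uphill overall. It reasoned that the transition state should resemble the open chain more than the ring. A late position should follow from that.

B: Now the calculation. On what footing do its numbers stand?

A: The level is B3LYP-D3(BJ)/def2-SVP in the gas phase, the energies are given in electronic energy and a barrier is counted from the minimum at the reactant end of the path, unless something else is named. Bond orders are Wiberg bond orders in the IAO basis.

B: What does S7-C5 look like at a point near the start of the stretch?

A: 3% of the way along the stretch of the path in which the bonds change, the electronic energy at B3LYP-D3(BJ)/def2-SVP in the gas phase lies 7.0 kcal/mol above the minimum at the reactant end of the path; S7-C5 measures 2.01 Å (bond order 0.88).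

B: Where does the transition state lie?

A: 66% of the stretch of the path in which the bonds change lies before the transition state.

B: How high does it stand?

A: The calculation gives a barrier of 31.6 kcal/mol above the minimum at the reactant end of the path, in electronic energy at ωB97M-V/def2-TZVP//B3LYP-D3(BJ)/def2-SVP in the gas phase. Beside it stands a barrier of 23.5 kcal/mol above the minimum at the reactant end of the path, in electronic energy at B3LYP-D3(BJ)/def2-SVP in the gas phase. The blind forecast of 27.0 kcal/mol for the barrier in electronic energy above the minimum at the reactant end of the path at B3LYP-D3(BJ)/def2-SVP in the gas phase lies 3.5 kcal/mol over the calculated value.

B: And its place, judged by the bond change?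

A: The blind forecast that the transition state would be late holds: judged by how far the bond change has come at the transition state, 72% (under 40% early, over 60% late), the transition state is late; the per cent of the stretch says where it lies on the way, which is another measure.

B: How many stages does the path have?

A: The blind forecast that the path would run in one stage holds: the path runs in one stage.

B: Past the transition state, what has become of S7-C5?

A: 74% of the way along the stretch of the path in which the bonds change, the electronic energy at B3LYP-D3(BJ)/def2-SVP in the gas phase lies 23.2 kcal/mol above the minimum at the reactant end of the path; S7-C5 measures 2.71 Å (bond order 0.21). The path goes on beyond the point at 74% of that stretch: the energy there is still 4.9 kcal/mol above the minimum at the product end of the path. The step as a whole shows a reaction energy that comes to 18.3 kcal/mol between the minima at the two ends of the path, in electronic energy at B3LYP-D3(BJ)/def2-SVP in the gas phase.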